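`C[C:8]1(C)[CH:1]=[CH:9][CH:7]=[CH:5][S:4]1>>C[C:8](C)=[CH:1]/[CH:9]=[CH:7]\[CH:5]=[S:4]`

`CC(C)C[C:1]1=[CH:9][CH:7]=[CH:5][S:4][C:8]1(C)C>>CC(C)C[C:1](/[CH:9]=[CH:7]\[CH:5]=[S:4])=[C:8](C)C`

Taken from left to right as drawn, the one reaction is a six-electron ring opening of a 2H-thiopyran, in which the bond from sulfur to the saturated ring carbon breaks, to an open-chain thiocarbonyl compound with a cis middle double bond and so is the other.

The hydrogen member and the isobutyl member share one change of bonds, on the same six atoms: S4, C5, C7, C9, C1 and C8. On the left-hand side of each reaction stands a six-membered ring, closed through S4-C8, with C8 as its saturated carbon bearing two methyl groups. On the right-hand side stands an open chain, with the thiocarbonyl group at the S4 end and the dimethyl-substituted C8 at the other. S4-C8 breaks. S4-C5 rises to a double bond, C8-C1 rises to a double bond, and C9-C7 rises to a double bond. C1-C9 drops to a single bond, and C7-C5 drops to a single bond. The two members differ in one group, the one on C1: a hydrogen atom in the hydrogen member, an isobutyl group in the isobutyl member. That group stands directly on an atom whose bonds change, on both sides of the reaction. On the left-hand side C1 is a ring atom bonded to C8 and C9, and on the right-hand side it is a chain atom at the C8-C1 double bond, with C9 as its neighbour.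

Lower means more negative or less positive, and a lower member is named only where the two differ by more than 1.0 kcal/mol; both reaction energies are defined alike: the difference between the reactant and the product, each at its lowest located minimum, with the left-hand side subtracted; the level B3LYP-D3(BJ)/def2-SVP and the gas phase are common to the four reaction energies; structures are not part of the comparison: reactants and products are those of B3LYP-D3(BJ)/def2-SVP, and so are the harmonic frequencies; the conditions behind a free energy are an ideal gas at 1 atm for each molecule, and 298.15 K.

In electronic energy, 10.9 kcal/mol is computed as the reaction energy of the hydrogen member, 16.6 kcal/mol as that of the isobutyl member: a difference of 5.7 kcal/mol, and the hydrogen member lies lower.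

In free energy the reaction energy of the hydrogen member is 7.8 kcal/mol and that of the isobutyl member 13.2 kcal/mol; the hydrogen member's reaction energy is the lower of the two, by 5.4 kcal/mol.

On paper, the isobutyl member's reaction forwards and the hydrogen member's backwards add up to an exchange, whose energy is the isobutyl member's reaction energy less the hydrogen member's.

Between electronic energy and free energy the shifts in reaction energy are -3.1 kcal/mol for the hydrogen member, -3.4 kcal/mol for the isobutyl member; the difference was +5.7 kcal/mol and becomes +5.4 kcal/mol: a change of 0.3 kcal/mol.

For 222 pairs from 205 reactions of the class, a pair's difference changes by a median of 0.3 kcal/mol, against 2.8 kcal/mol for a reaction energy alone, both as sizes; in eight pairs out of ten the change is 0.6 kcal/mol or less; 181 pairs can be ranked in electronic energy, and in free energy the ranking is unchanged in 171, reversed in none and lost, as too close, in 10; this pair was itself counted.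

On a further pair from this class, the difference in electronic energy serves as the estimate in free energy, to within 0.6 kcal/mol eight times out of ten; the ranking is kept in 171 of 181 ranked pairs; single reaction energies are shifted at least twice as much, 2.8 kcal/mol against 0.3 kcal/mol in the median; whether the harmonic treatment is right in itself, these counts do not say.

Held against that rule, this pair's difference changes by 0.3 kcal/mol, within the rule's 0.6 kcal/mol; the ranking is the same both times: the hydrogen member lies lower in electronic energy and in free energy.

How often such an estimate holds was counted on some computed cases of the class; for further cases it may hold less often.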